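`C[Si:6](C)(C)[C:3](c1ccoc1)=[O:7]`

Three groups surround C3, the carbon at the centre of this step, as drawn: a trimethylsilyl group, a furan ring and the carbonyl oxygen O7, in the reaction `C[Si:6](C)(C)[C:3](c1ccoc1)=[O:7]>>C[Si:6](C)(C)[O:7][C:3]c1ccoc1`. The step drawn here, read from left to right, is a 1,2-shift of silicon from carbon to oxygen in an acylsilane. In the reactant, C3 has three neighbours: Si6 by a single bond, O7 by a double bond, and a carbon of the furan ring by a single bond. Si6 has four neighbours, namely C3 and three methyl carbons. O7 is bound to C3 alone and bears no hydrogen. The furan is a five-membered ring of four carbons and one oxygen. The ring atom bound to C3 is a carbon with no bond to the ring oxygen, and one ring carbon stands between the two. That attachment carbon bears no hydrogen, and each of the other three ring carbons bears one. No formal charge is drawn on any atom of either structure. One molecule stands on each side of the arrow, and the two structures are isomers. The furan ring and the three methyl groups appear unchanged on both sides. The changes are confined to C3, O7 and Si6: Si6-C3 breaks, the new bond Si6-O7 forms, and C3-O7 drops to a single bond. In the product, O7 bears two single bonds, one to Si6 and one to C3, and C3 is a carbene carbon, drawn with O7 and the furan ring as its two neighbours and with no hydrogen. Electronic energies in the gas phase, barriers from the reactant at its lowest located minimum; both levels on geometries from B3LYP-D3(BJ)/def2-SVP. This step's barrier is 30.1 kcal/mol at M06-2X/def2-TZVP and 29.5 kcal/mol at ωB97M-V/def2-TZVP: it moves by -0.6 kcal/mol. The class's own record, 43 steps computed alike: a median move of -0.2 kcal/mol, eight of ten from -0.5 kcal/mol to 0.0 kcal/mol: this step lies under the lower end of that span. Between M06-2X/def2-TZVP and ωB97M-V/def2-TZVP the class's median move is small, -0.2 kcal/mol: on a next step of this class computed alike it is the allowance that counts: 0.3 kcal/mol around the barrier at M06-2X/def2-TZVP with the median added, as in eight of ten or more of these steps. For this step the sum is 29.9 kcal/mol and the barrier at ωB97M-V/def2-TZVP 29.5 kcal/mol: 0.4 kcal/mol apart, outside the allowance; taken as it is, the barrier at M06-2X/def2-TZVP misses that at ωB97M-V/def2-TZVP by 0.6 kcal/mol; this step is itself among the 43 steps counted.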